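We put the step on the board: `O=[N+]([O-])/[CH:7]=[CH:5]/[CH:3]=[CH2:1].COC(=O)C[CH:8]=[O:2]>>COC(=O)C[C@@H:8]1[C@@H:7]([N+](=O)[O-])[CH:5]=[CH:3][CH2:1][O:2]1`. On the left, the nitro group sits on C7, and C7 is doubly bonded to C5. C5 is joined by a single bond to C3, and C3 is doubly bonded to C1, a methylene end with no substituent. In the other molecule, C8 is an aldehyde carbon, doubly bonded to O2. Next to C8 stands a methylene carbon that carries the methyl ester group.

Two bonds form, C7-C8 and C1-O2. C5-C3 rises to a double bond, while C7-C5, C3-C1 and C8-O2 each drop to a single bond. The product is a six-membered ring with one oxygen in it, the nitro group on C7 and the ester side chain on C8. The step drawn here, read from left to right, is a hetero-Diels-Alder reaction of a diene with a heterodienophile.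

The saddle point and the minima on both sides were optimised at B3LYP-D3(BJ)/def2-SVP in gas phase. The saddle point is exo, and its reacting atoms form a ring of six atoms. Every other level we discuss is a single point on those structures. How high is this saddle point, and what does each of the other levels make of it? What follows is electronic energy at B3LYP-D3(BJ)/def2-SVP in the gas phase, with each barrier counted from the separated molecules, wherever nothing else is named.

At the geometry's own level, the calculation gives a barrier of 12.5 kcal/mol above the separated molecules, in electronic energy at B3LYP-D3(BJ)/def2-SVP in the gas phase. We keep the dispersion term and swap the basis set, and we arrive at a barrier of 12.8 kcal/mol above the separated molecules, in electronic energy at B3LYP-D3(BJ)/6-31G(d)//B3LYP-D3(BJ)/def2-SVP in the gas phase. The next basis set brings a barrier of 19.2 kcal/mol above the separated molecules, in electronic energy at B3LYP-D3(BJ)/def2-TZVP//B3LYP-D3(BJ)/def2-SVP in the gas phase. Now we take the dispersion term away, and the single point on the same saddle point comes to a barrier of 22.7 kcal/mol above the separated molecules, in electronic energy at B3LYP/6-31G(d)//B3LYP-D3(BJ)/def2-SVP in the gas phase. With the remaining basis set we reach a barrier of 22.4 kcal/mol above the separated molecules, in electronic energy at B3LYP/def2-SVP//B3LYP-D3(BJ)/def2-SVP in the gas phase.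

What about the step as a whole, from the separate molecules to the product? We start from a -28.3 kcal/mol reaction energy between the separate, relaxed molecules of the two sides, in electronic energy at B3LYP-D3(BJ)/def2-SVP in the gas phase. The same minima then yield a -26.8 kcal/mol reaction energy between the separate, relaxed molecules of the two sides, in electronic energy at B3LYP-D3(BJ)/6-31G(d)//B3LYP-D3(BJ)/def2-SVP in the gas phase. Next on the board goes a -19.3 kcal/mol reaction energy between the separate, relaxed molecules of the two sides, in electronic energy at B3LYP-D3(BJ)/def2-TZVP//B3LYP-D3(BJ)/def2-SVP in the gas phase. The two levels with the dispersion term taken away complete the column, with a -18.7 kcal/mol reaction energy between the separate, relaxed molecules of the two sides, in electronic energy at B3LYP/6-31G(d)//B3LYP-D3(BJ)/def2-SVP in the gas phase. Beneath it we write a -20.1 kcal/mol reaction energy between the separate, relaxed molecules of the two sides, in electronic energy at B3LYP/def2-SVP//B3LYP-D3(BJ)/def2-SVP in the gas phase.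

How far does each barrier stand from the one at the geometry's own level? We go through the levels in the same sequence. Set against B3LYP-D3(BJ)/def2-SVP, B3LYP-D3(BJ)/6-31G(d)//B3LYP-D3(BJ)/def2-SVP moves the barrier, counted from the separated molecules, by 0.3 kcal/mol: the two values count as about the same; both barriers are in electronic energy in the gas phase. Set against B3LYP-D3(BJ)/def2-SVP, B3LYP-D3(BJ)/def2-TZVP//B3LYP-D3(BJ)/def2-SVP raises the barrier, counted from the separated molecules, by 6.7 kcal/mol; both barriers are in electronic energy in the gas phase. Set against B3LYP-D3(BJ)/def2-SVP, B3LYP/6-31G(d)//B3LYP-D3(BJ)/def2-SVP raises the barrier, counted from the separated molecules, by 10.2 kcal/mol; both barriers are in electronic energy in the gas phase. That leaves the dispersion term itself, on the basis set of the geometry. At B3LYP-D3(BJ)/def2-SVP, in electronic energy, the D3(BJ) dispersion term lowers the barrier, counted from the separated molecules, by 9.9 kcal/mol. Outside that comparison, ωB97M-V/def2-TZVP, which benchmarks usually find more accurate, gives this step a barrier of 20.5 kcal/mol and a reaction energy of -28.4 kcal/mol on the same geometries.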